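The bonds at issue in `N#C[C:9]1=[C:7](c2ccco2)[C@H:6]2O[C@@H:5]1[CH:2]=[CH:4]2>>N#C[C:9]#[C:7]c1ccco1.o1[cH:6][cH:4][cH:2][cH:5]1` are C6-C7 and C5-C9, both of which break, and no bond is made between atoms that start apart. The step drawn here, read from left to right, is a retro-Diels-Alder loss of an alkyne from a 7-oxanorbornadiene to a furan. On the left, C5 and C6 each carry the bridging oxygen, C7 bears a furan ring and C9 bears the cyano group. C9-C7 is drawn double on the left and triple on the right. C4-C2 drops to a single bond, and C6-C4 and C2-C5 each rise to a double bond, which completes the new furan ring.

The saddle point and the minima on both sides were optimised at B3LYP-D3(BJ)/def2-SVP, and every other level discussed here is a single point on those structures. How high is the saddle point, what reaction energy accompanies it, and how far do these numbers differ from level to level? Barriers are counted from the reactant at its lowest located minimum; unless something else is named they are given in electronic energy, in the gas phase, at B3LYP-D3(BJ)/def2-SVP. For the structures as optimised, the calculation finds a barrier of 32.6 kcal/mol at B3LYP-D3(BJ)/def2-SVP in the gas phase, in electronic energy, above the reactant at its lowest located minimum. The step as drawn comes with a 17.2 kcal/mol reaction energy at B3LYP-D3(BJ)/def2-SVP in the gas phase, in electronic energy, between the separate, relaxed molecules of the two sides.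

The next single point yields a barrier of 31.7 kcal/mol at B3LYP-D3(BJ)/def2-TZVP//B3LYP-D3(BJ)/def2-SVP in the gas phase, in electronic energy, above the reactant at its lowest located minimum. For the overall step it yields a 13.4 kcal/mol reaction energy at B3LYP-D3(BJ)/def2-TZVP//B3LYP-D3(BJ)/def2-SVP in the gas phase, in electronic energy, between the separate, relaxed molecules of the two sides. Set against B3LYP-D3(BJ)/def2-SVP, B3LYP-D3(BJ)/def2-TZVP//B3LYP-D3(BJ)/def2-SVP moves the barrier, counted from the reactant at its lowest located minimum, by 0.9 kcal/mol, which counts as about the same, both in electronic energy in the gas phase.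

Next, the saddle point stands at a barrier of 36.1 kcal/mol at M06-2X/6-311+G(d,p)//B3LYP-D3(BJ)/def2-SVP in the gas phase, in electronic energy, above the reactant at its lowest located minimum. The two sides of the step are separated by an 18.8 kcal/mol reaction energy at M06-2X/6-311+G(d,p)//B3LYP-D3(BJ)/def2-SVP in the gas phase, in electronic energy, between the separate, relaxed molecules of the two sides. Set against B3LYP-D3(BJ)/def2-SVP, M06-2X/6-311+G(d,p)//B3LYP-D3(BJ)/def2-SVP raises the barrier, counted from the reactant at its lowest located minimum, by 3.5 kcal/mol, both in electronic energy in the gas phase. Its partner, M06-2X/def2-TZVP, returns a barrier of 35.6 kcal/mol at M06-2X/def2-TZVP//B3LYP-D3(BJ)/def2-SVP in the gas phase, in electronic energy, above the reactant at its lowest located minimum. The same level assigns the step a 16.3 kcal/mol reaction energy at M06-2X/def2-TZVP//B3LYP-D3(BJ)/def2-SVP in the gas phase, in electronic energy, between the separate, relaxed molecules of the two sides. Set against B3LYP-D3(BJ)/def2-SVP, M06-2X/def2-TZVP//B3LYP-D3(BJ)/def2-SVP raises the barrier, counted from the reactant at its lowest located minimum, by 3.0 kcal/mol, both in electronic energy in the gas phase.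

The calculation then arrives at a barrier of 40.1 kcal/mol at ωB97X-D/6-311+G(d,p)//B3LYP-D3(BJ)/def2-SVP in the gas phase, in electronic energy, above the reactant at its lowest located minimum. The same level gives the step a 21.0 kcal/mol reaction energy at ωB97X-D/6-311+G(d,p)//B3LYP-D3(BJ)/def2-SVP in the gas phase, in electronic energy, between the separate, relaxed molecules of the two sides. Set against B3LYP-D3(BJ)/def2-SVP, ωB97X-D/6-311+G(d,p)//B3LYP-D3(BJ)/def2-SVP raises the barrier, counted from the reactant at its lowest located minimum, by 7.5 kcal/mol, both in electronic energy in the gas phase. Finally, ωB97X-D/def2-TZVP places the saddle point at a barrier of 39.7 kcal/mol at ωB97X-D/def2-TZVP//B3LYP-D3(BJ)/def2-SVP in the gas phase, in electronic energy, above the reactant at its lowest located minimum. For the step as a whole, this single point has a 19.0 kcal/mol reaction energy at ωB97X-D/def2-TZVP//B3LYP-D3(BJ)/def2-SVP in the gas phase, in electronic energy, between the separate, relaxed molecules of the two sides. Set against B3LYP-D3(BJ)/def2-SVP, ωB97X-D/def2-TZVP//B3LYP-D3(BJ)/def2-SVP raises the barrier, counted from the reactant at its lowest located minimum, by 7.1 kcal/mol, both in electronic energy in the gas phase.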